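Which bonds are gone and which are new on the product side of the step `C[C:4]1(C)[C:1](=O)[O:6][C@@H:8]1c1ccccc1F>>C[C:4](C)=[CH:8]c1ccccc1F.O=[C:1]=[O:6]`? C4 carries two methyl groups, C8 carries one hydrogen and a phenyl ring with fluorine on the ring carbon next to the point of attachment, C1 carries a carbonyl oxygen, and O6 is an ether-type oxygen joined to C1 and C8. The step drawn here, read from left to right, is a loss of carbon dioxide from a beta-lactone ([2+2] cycloreversion to an alkene). The reactant is one molecule built on a four-membered ring of three carbon atoms and one oxygen atom. The product side holds two molecules: the alkene `C[C:4](C)=[CH:8]c1ccccc1F` and carbon dioxide `O=[C:1]=[O:6]`. Two bonds of the ring break: C4-C1 and C8-O6. C4-C8 rises to a double bond, and this is the double bond of the alkene. O6-C1 rises to a double bond, and C1 and O6 end up in carbon dioxide. Neither new double bond joins atoms that were apart in the reactant. C8 is a stereocentre as drawn in the reactant, and the alkene has no stereocentre. The class is one in which one molecule becomes two; the two reaction energies told here are taken between the separate, relaxed molecules of the two sides, as the product side's energy less the reactant side's; the geometries, the harmonic frequencies and the energies all come from one level, B3LYP-D3(BJ)/def2-SVP in the gas phase. This step's reaction energy: -9.2 kcal/mol in electronic energy, -12.0 kcal/mol with zero-point energy; the correction is -2.8 kcal/mol. Every vibration keeps some energy even at absolute zero, its zero-point energy; one molecule ends as two, so some vibrations have turned into free motion, and the product side holds less zero-point energy. Whatever the class, over 8,144 computed steps in which one molecule becomes two, the largest with 24 non-hydrogen atoms, the corrections centre on a median of -3.8 kcal/mol, with four in five between -5.0 kcal/mol and -2.4 kcal/mol; where no class is known, take 3.8 kcal/mol off the electronic reaction energy and keep a margin of 1.4 kcal/mol. Among 172 counted steps of this class the median correction is -2.6 kcal/mol; -3.2 kcal/mol to -2.3 kcal/mol holds four in five; this step's own correction lies inside that range. The class's rule gives a further step's reaction energy with zero-point energy as its electronic reaction energy less 2.6 kcal/mol, give or take 0.6 kcal/mol, as far as that range reaches from the median; a margin here is on the correction alone, not on the reaction energy's own accuracy. Worked on this step, the rule by the count of molecules gives -13.0 kcal/mol; computed: -12.0 kcal/mol; 1.0 kcal/mol apart, inside the count's margin of 1.4 kcal/mol. The class's rule yields -9.2 kcal/mol less 2.6 kcal/mol, that is -11.8 kcal/mol, and leaves 0.2 kcal/mol to the computed -12.0 kcal/mol: inside the class's margin of 0.6 kcal/mol; here the class's rule comes nearer.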